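The bonds that have to be made and broken are read from the labels of `CO[C:2]1=[N:6][C@H:4](c2ccncc2)[CH2:8]1>>CO[C:2](/[N:6]=[CH:4]/c1ccncc1)=[CH2:8]`. C8-C4 breaks. C8-C2 rises to a double bond. N6-C4 rises to a double bond. C2-N6 drops to a single bond. That makes one broken bond and three changes of order, and no pair of atoms is joined that was not joined already.

What does the reactant hold around these atoms? It is a four-membered ring of three carbons and one nitrogen. Going round it, C2 is double-bonded to N6, N6 is single-bonded to C4, C4 is single-bonded to the methylene carbon C8, and C8 is single-bonded to C2. C2 carries the methoxy group through its oxygen. C4 is a stereocentre and carries one hydrogen and a pyridine ring, attached at the position opposite the pyridine nitrogen.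

What does the product hold? It is an open chain. The methylene carbon C8 is double-bonded to C2, C2 keeps the methoxy group and is single-bonded to N6, N6 is double-bonded to C4, and C4 keeps its hydrogen and the pyridine ring. The stereocentre is gone, and the chain reads double bond, single bond, double bond along its four atoms.

Which electrons are involved? In the drawn structures, two electron pairs change place: the pair of the single bond that is lost and the second pair of the double bond in the ring. Reactant and product are isomers, so no atom enters or leaves. The methoxy group and the pyridine ring keep all their bonds as drawn.

How high is the saddle point between these two structures?

Energies are electronic, at B3LYP-D3(BJ)/def2-SVP; the barrier is counted from the minimum at the reactant end of the path; each number in a solvent rests on single points at the gas-phase geometries and is set against the gas phase; 0.5 kcal/mol or less counts as about the same.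

The calculation finds for this ring opening a barrier of 29.9 kcal/mol in the gas phase.

For acetonitrile, the conductor-like model raises the barrier by 1.1 kcal/mol; SMD raises it by 2.0 kcal/mol.

For toluene, the conductor-like model raises the barrier by 0.6 kcal/mol; SMD raises it by 1.3 kcal/mol.

Acetonitrile and toluene leave the barrier about where the other does, 0.5 kcal/mol apart, both in the conductor-like model.

By charge is meant the IAO charge.

The labelled atoms are C2, N6, C4 and C8, the atoms of the ring as drawn in the reactant, and at them C8-C4 breaks, C8-C2 rises to a double bond, N6-C4 rises to a double bond and C2-N6 drops to a single bond.

Signs aside, the labelled atoms bear about as much charge at the transition state as at the reactant end of the path.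

Take 100 steps computed alike whose labelled atoms bear about as much charge, signs aside, at the transition state: acetonitrile in the conductor-like model lowers the barrier in 48 of them, leaves it about the same in 35 and raises it in 17; this step is among the 17 with the higher barrier; in SMD acetonitrile raises this step's barrier.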